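Start with the bonds to be made and broken at the labelled atoms of `CC/[N:4]=[C:6](\C)[N:7](C)[C:3](=O)CC(=O)OC>>CC[N:4](/[C:6](C)=[N:7]/C)[C:3](=O)CC(=O)OC`.

As drawn, from left to right, this step is a 1,3-shift of an acyl group between the two nitrogens of an amidine.

C3-N4 is the bond to be made, and C3-N7 is the bond to be broken. Reactant and product are isomers, and neither has a ring. The reactant is built around the amidine carbon C6, which carries a methyl group and two nitrogens: N4 by a double bond and N7 by a single bond. N4 carries an ethyl group. N7 carries a methyl group and the acyl carbon C3, so N7 is bonded to three carbon atoms. The two nitrogens bear different groups, ethyl on N4 and methyl on N7, so the two ends of the amidine can be told apart in the drawing.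

C3 is a carbonyl carbon. Besides its oxygen and N7 it bears a methylene group, and that methylene group leads on to a methyl ester. The whole of this chain, from C3 out to the ester group, is the part that changes nitrogens, and its own bonds stay as drawn. No hydrogen changes its place. The ethyl group stays on N4, the methyl group stays on N7, and the other methyl group stays on C6.

As C3-N4 forms and C3-N7 breaks, the amidine unit changes in the same step: N7-C6 rises to a double bond and C6-N4 drops to a single bond. New in the product is the C3-N4 bond: N4 now bears the ethyl group, C3 and C6, while N7 bears its methyl group and a double bond to C6.

Both barriers count from the reactant at its lowest located minimum, at B3LYP-D3(BJ)/def2-SVP in the gas phase, with geometries and harmonic frequencies of that level; in this class one molecule passes through the saddle point. Added here is the change in zero-point energy, the energy that a molecule's vibrations keep even at absolute zero. 26.9 kcal/mol in electronic energy, 25.8 kcal/mol with zero-point energy: a correction of -1.1 kcal/mol. 59 reactions counted for the class: a median correction of -1.7 kcal/mol, four in five between -2.0 kcal/mol and -1.4 kcal/mol. What to try on a further reaction of the class: take off 1.7 kcal/mol, allow a margin of 0.3 kcal/mol; at least four cases in five stayed inside that. What the median correction gives here, 25.2 kcal/mol, misses the computed 25.8 kcal/mol by 0.6 kcal/mol: outside the margin.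

How often such an estimate holds was counted on some computed cases of the class; for further cases it may hold less often.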